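`C[N:3]([C:1](c1ccc([N+](=O)[O-])cc1)=[O:8])[SiH:4](C)C>>C/[N:3]=[C:1](\c1ccc([N+](=O)[O-])cc1)[O:8][SiH:4](C)C`

`C[N:3]([CH:1]=[O:8])[SiH:4](C)C>>C/[N:3]=[CH:1]/[O:8][SiH:4](C)C`

One class holds both reactions shown: taken from left to right as drawn, either one is a 1,3-shift of a silyl group from nitrogen to oxygen.

A single group separates the two reactions: the 4-nitrophenyl member carries a 4-nitrophenyl group on C1, where the hydrogen member carries a hydrogen atom. On the left-hand side of each reaction stands one neutral molecule in which C1 is double-bonded to O8 and single-bonded to N3, while N3 bears a methyl group and the dimethylsilyl group through Si4. On the right-hand side stands one neutral isomer of that molecule, in which the dimethylsilyl group is attached through Si4 to O8, and N3 bears the methyl group and a double bond to C1. In both members the right-hand side has the new bond Si4-O8, and Si4-N3 is lost. In both, N3-C1 rises to a double bond and C1-O8 drops to a single bond. The varied group stands directly on C1, an atom whose bonds change, on the left-hand and the right-hand side alike. Counted from the atom of that group attached to C1, N3 and O8 lie two bonds away and Si4 three, on either side. In the 4-nitrophenyl member that attached atom is a ring carbon, and the nitro group stands at the ring position opposite it.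

Gas phase and electronic energy are common to the four reaction energies; both reaction energies are defined alike: the difference between the reactant and the product, each at its lowest located minimum, with the left-hand side subtracted; two reaction energies within 1.0 kcal/mol of each other are too close to call; otherwise the more negative one is named as the lower; at neither level is a structure relaxed again: reactants and products stand as optimised at B3LYP-D3(BJ)/def2-SVP. The 4-nitrophenyl member has a reaction energy of 3.2 kcal/mol at B3LYP-D3(BJ)/def2-SVP, the hydrogen member one of 4.7 kcal/mol: the 4-nitrophenyl member is lower in reaction energy by 1.5 kcal/mol. At ωB97M-V/def2-TZVP the 4-nitrophenyl member shows a reaction energy of 1.8 kcal/mol, the hydrogen member one of 2.5 kcal/mol; neither is named as the lower, since 0.7 kcal/mol is too close to call. Run the hydrogen member's reaction forwards and the 4-nitrophenyl member's backwards, on paper: the energy of that exchange is the hydrogen member's reaction energy less the 4-nitrophenyl member's. The 4-nitrophenyl member's reaction energy shifts by -1.4 kcal/mol between B3LYP-D3(BJ)/def2-SVP and ωB97M-V/def2-TZVP; the hydrogen member's shifts by -2.2 kcal/mol; that takes the difference from +1.5 kcal/mol to +0.7 kcal/mol: a change of 0.8 kcal/mol. Within the class (244 counted pairs from 171 reactions), by size, reaction energies shift by 1.8 kcal/mol in the median and differences change by 0.4 kcal/mol; eight in ten differences change by no more than 0.8 kcal/mol; a lower member is named at B3LYP-D3(BJ)/def2-SVP in 119 pairs; at ωB97M-V/def2-TZVP that member stays lower in 87, gives way in 1, and the call is too close in 31; this pair is one of the pairs counted for the class. Looking ahead to the next pair of this class, take the difference as it stands at B3LYP-D3(BJ)/def2-SVP and use that value at ωB97M-V/def2-TZVP: eight pairs out of ten stay within 0.8 kcal/mol; in 87 of the 119 ranked pairs the lower member stays the same; single reaction energies are shifted at least twice as much, 1.8 kcal/mol against 0.4 kcal/mol in the median; whether either level is right in itself, these counts do not say. Held against that rule, this pair's difference changes by 0.8 kcal/mol, within the rule's 0.8 kcal/mol; the 4-nitrophenyl member lies lower at B3LYP-D3(BJ)/def2-SVP, while at ωB97M-V/def2-TZVP no lower member can be named.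

How often such an estimate holds was counted on some computed cases of the class; for further cases it may hold less often.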